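The forecaster saw the structures, the bonds that change, the level and the medium. It saw no number of the calculation: no energy, no length, no bond order. I start where it started, with the drawing. The step as drawn is `CC(C)(C)[N:1]=[N+:8]=[N-:4].C[C:5]#[C:9]c1ccoc1>>CC(C)(C)[n:1]1[n:8][n:4][c:5](C)[c:9]1-c1ccoc1`.

The step drawn here, read from left to right, is a 1,3-dipolar cycloaddition of an azide to an alkyne.

Partner A is `CC(C)(C)[N:1]=[N+:8]=[N-:4]`, which bears N1, N4 and N8, and partner B is `C[C:5]#[C:9]c1ccoc1`, which bears C5 and C9.

I read the labels one at a time. N1 carries the tert-butyl group. N8 stands in the middle of the azide chain, and N4 stands at its free end. C9 carries the furan ring. C5 carries the methyl group. Two bonds form, N1-C9 and N4-C5. A ring of five atoms closes: N1, N8, N4, C5 and C9. That is all the drawing gives me, so I turn to what the forecaster made of it.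

The forecaster reasoned that neither partner would be strongly polarized. It expected a large frontier orbital gap for this pair. It also expected a heavy loss of entropy on the way to a tight transition state. The tert-butyl group on N1 should add a further cost at N1-C9. From these points the forecaster concluded on one figure for the barrier.

The two new bonds should be unequal at the transition state. The forecaster reasoned that N1 was the substituted end of partner A. It thought that the furan ring could conjugate with radical-like character at C9. N1-C9 should therefore be the longer bond and N4-C5 the shorter one. Because the two bonds should be only partly formed, the transition state should sit in the middle of the path.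

Now I leave all that and go to the calculation. I commit to the energy first. Unless something else is named, an energy here is a free energy (low modes after Grimme, 1 M) at ωB97M-V/def2-TZVP on geometries from B3LYP-D3(BJ)/def2-SVP in the gas phase and a barrier is counted from the complex of the two partners.

What do the two partners pay to reach the saddle point? The electronic distortion energy of partner B at B3LYP-D3(BJ)/def2-SVP in the gas phase, 11.3 kcal/mol, is smaller than that of partner A, 20.1 kcal/mol. Against that cost stands an electronic interaction energy of -15.1 kcal/mol between the two distorted partners at the transition state at B3LYP-D3(BJ)/def2-SVP in the gas phase.

I move on to the barrier in free energy. Level after level on the same structures (the saddle point and the minima on both sides, from B3LYP-D3(BJ)/def2-SVP), the barrier in free energy (low modes after Grimme, 1 M) above the complex of the two partners in the gas phase reads 24.6 kcal/mol at B3LYP-D3(BJ)/def2-SVP, 29.5 kcal/mol at M06-2X/6-311+G(d,p), 28.4 kcal/mol at M06-2X/6-31G(d), 30.1 kcal/mol at ωB97X-D/def2-TZVP and 28.2 kcal/mol at ωB97M-V/def2-TZVP. The blind forecast of 28.0 kcal/mol for the barrier in free energy (low modes after Grimme, 1 M) above the complex of the two partners at ωB97M-V/def2-TZVP//B3LYP-D3(BJ)/def2-SVP in the gas phase was 0.2 kcal/mol too low, which counts as a hit.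

The whole step, from one end to the other, has a reaction energy that comes to -58.1 kcal/mol in free energy (low modes after Grimme, 1 M) between the minima at the two ends of the path at ωB97M-V/def2-TZVP//B3LYP-D3(BJ)/def2-SVP in the gas phase. The path runs in one stage.

Now the saddle point itself, one new bond at a time. The optimised structure has N1-C9 measuring 2.32 Å at the transition state. The forecast of 2.25 Å for N1-C9 was 0.07 Å too short, which counts as a hit.

On the second new bond, the same structure shows N4-C5 measuring 2.05 Å. The forecast of 2.15 Å for N4-C5 was 0.10 Å too long, which counts as a hit.

For scale, I set down the far end of the path, with N1-C9 measuring 1.38 Å at the product end of the path and N4-C5 measuring 1.36 Å.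

I need one convention for the next step. The bond orders are of Wiberg's kind, in the IAO basis and the charges are IAO charges, at B3LYP-D3(BJ)/def2-SVP.

I take the new bonds again in these terms: the bond order of N1-C9 at the transition state, 0.23, is smaller than that of N4-C5, 0.35. Along the azide chain and the triple bond I find N1-N8 with a bond order of 1.49 at the transition state, N8-N4 with a bond order of 2.04 and C9-C5 with a bond order of 2.40.

Does charge pass between the partners? Partner A has taken up 0.04 e of charge at the transition state, and partner B has given up 0.04 e of charge at the transition state.

How far has each new bond come? N1-C9 stands at 19% of its change in bond order at the transition state. N4-C5 stands at 26% of its change in bond order. I also note a synchronicity of 0.83 at the transition state. The two forming bonds have made 23% of their change in bond order on average at the transition state.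

On the place of the saddle point along the path, the blind forecast that the transition state would be central does not hold: the transition state is early.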